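`O=[C:7]1[CH2:8][C:2](Br)=[C:6](C(F)(F)F)[CH2:3][O:4]1>>O=[C:7]=[O:4].FC(F)(F)[C:6]([C:2](Br)=[CH2:8])=[CH2:3]`

`N#CC[C:2]1=[C:6](C(F)(F)F)[CH2:3][O:4][C:7](=O)[CH2:8]1>>N#CC[C:2]([C:6](C(F)(F)F)=[CH2:3])=[CH2:8].O=[C:7]=[O:4]`

The two reactions shown share their class: either one, taken from left to right as drawn, is a retro-hetero-Diels-Alder loss of carbon dioxide from a 3,6-dihydro-2-pyranone to a diene.

Both the bromo member and the cyanomethyl member start from the same ring skeleton and give off carbon dioxide. On the left-hand side of each stands one molecule: a six-membered cyclic ester with one double bond in the ring. On the right-hand side stand two molecules: carbon dioxide, which holds C7 and O4, and an open-chain diene, which holds C8, C2, C6 and C3. The ring bonds C8-C7 and C3-O4 break. C8-C2 and C6-C3, single in the ring, are double bonds in the diene, with C8 and C3 as its methylene ends. C2-C6, the double bond of the ring, drops to a single bond. O4-C7 rises to a double bond in carbon dioxide.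

The one group that changes is the group on C2: a bromine atom in the bromo member, a methylene carbon bearing a cyano group in the cyanomethyl member. On the left-hand side it sits directly on C2, an atom whose bonds change, next to C8. On the right-hand side it sits on C2 again, an inner carbon of the diene, between C8 and C6. The cyano group stands one carbon away from C2.

The structures of reactants and products were optimised once, at B3LYP-D3(BJ)/def2-SVP, and both levels use them; neither the kind of energy nor the medium changes: each number is an electronic reaction energy in the gas phase; lower means more negative or less positive, and a lower member is named only where the two differ by more than 1.0 kcal/mol; either member's reaction energy is a difference between the separate, relaxed molecules of the two sides: right-hand side less left-hand side.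

At B3LYP-D3(BJ)/def2-SVP the bromo member shows a reaction energy of 0.5 kcal/mol, the cyanomethyl member one of 2.0 kcal/mol, so that the bromo member lies 1.5 kcal/mol lower.

For the reaction energy at B3LYP-D3(BJ)/def2-TZVP the calculation returns -5.8 kcal/mol for the bromo member and -5.0 kcal/mol for the cyanomethyl member, 0.8 kcal/mol from each other: no lower member is named.

The difference, the cyanomethyl member's reaction energy less the bromo member's, is itself a reaction energy: that of a formal exchange, the cyanomethyl member's reaction run forwards and the bromo member's run backwards.

Putting B3LYP-D3(BJ)/def2-TZVP in place of B3LYP-D3(BJ)/def2-SVP shifts the bromo member's reaction energy by -6.3 kcal/mol and the cyanomethyl member's by -7.0 kcal/mol; with its sign, the difference is +1.5 kcal/mol before and +0.8 kcal/mol after the change, 0.7 kcal/mol apart.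

For this class the count runs over 387 pairs, which draw on 306 reactions: by size, reaction energies shift by 6.6 kcal/mol in the median and differences change by 0.3 kcal/mol; eight in ten differences change by no more than 0.8 kcal/mol; ranking is possible at B3LYP-D3(BJ)/def2-SVP for 285 pairs: at B3LYP-D3(BJ)/def2-TZVP the ranking comes out the same in 259, opposite in none, too close to call in 26; this pair is part of that count.

For a pair of the class that was not counted, no correction is applied: the difference at B3LYP-D3(BJ)/def2-SVP is taken over at B3LYP-D3(BJ)/def2-TZVP, and eight times out of ten that misses by 0.8 kcal/mol or less; in 259 of the 285 ranked pairs the lower member stays the same; single reaction energies are shifted at least twice as much, 6.6 kcal/mol against 0.3 kcal/mol in the median; the accuracy of either level is not what these counts test.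

This pair: a change of 0.7 kcal/mol in the difference, within the 0.8 kcal/mol that covers eight pairs in ten; the ranking that can be given at B3LYP-D3(BJ)/def2-SVP, with the bromo member lower, is too close to call at B3LYP-D3(BJ)/def2-TZVP.

How often such an estimate holds was counted on some computed cases of the class; for further cases it may hold less often.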